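`N#Cc1cccc(-c2cccc(-[c:7]3[n:5][s:4][c:3](=O)[o:2]3)c2)c1`

In the reaction as drawn, an aryl group sits on C7 and a carbonyl oxygen on C3: `N#Cc1cccc(-c2cccc(-[c:7]3[n:5][s:4][c:3](=O)[o:2]3)c2)c1>>N#Cc1cccc(-c2cccc([C:7]#[N+:5][S-:4])c2)c1.O=[C:3]=[O:2]`. The step drawn here, read from left to right, is a loss of carbon dioxide from a 1,3,4-oxathiazol-2-one to a nitrile sulfide. The reactant, `N#Cc1cccc(-c2cccc(-[c:7]3[n:5][s:4][c:3](=O)[o:2]3)c2)c1`, is one neutral molecule with three rings. Its heterocycle has five ring atoms and one exocyclic oxygen. Going round this ring, C7 is bonded to N5, N5 to S4, S4 to C3, C3 to O2, and O2 back to C7. The substituent on C7 is a phenyl ring, which bears a second phenyl ring at a meta position. This second ring bears a cyano group at its own meta position, so both phenyl rings lie between the cyano group and C7. C3 bears the exocyclic oxygen through a double bond, and N5, S4 and O2 bear no substituent. Two ring bonds change by breaking: C7-O2 breaks, and S4-C3 breaks in the same step. These two cuts divide the ring into two fragments. One holds C3, O2 and the exocyclic oxygen, and C3-O2 rises to a double bond, giving carbon dioxide, `O=C=O`. The other fragment holds C7, N5 and S4 and remains attached to the two phenyl rings and the cyano group. In this product, `N#Cc1cccc(-c2cccc([C:7]#[N+:5][S-:4])c2)c1`, C7-N5 is drawn as a triple bond, N5 bears a positive formal charge, and S4, now a terminal atom, bears a negative formal charge. Barriers from the reactant at its lowest located minimum, in electronic energy, in the gas phase, on geometries optimised at B3LYP-D3(BJ)/def2-SVP. -0.7 kcal/mol: by so much this step's barrier moves from B3LYP-D3(BJ)/def2-SVP, 34.0 kcal/mol, to B3LYP-D3(BJ)/def2-TZVP, 33.3 kcal/mol. Over 170 steps of the class, computed alike, that change has a median of -0.6 kcal/mol; its middle eight tenths run from -1.0 kcal/mol to -0.3 kcal/mol: this step lies inside that span. Add the class's median to a barrier at B3LYP-D3(BJ)/def2-SVP: in eight of ten or more of these steps the sum lay within 0.4 kcal/mol of the barrier at B3LYP-D3(BJ)/def2-TZVP; on a next step of the class allow for as much. For this step too the sum came within the allowance: 33.4 kcal/mol, 0.1 kcal/mol from its barrier at B3LYP-D3(BJ)/def2-TZVP; without the median added the miss is 0.7 kcal/mol; this step is itself among the 170 steps counted. This step's barrier is better taken from ωB97M-V/def2-TZVP, which on the same geometries gives 41.6 kcal/mol.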